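`O=[C:7]1[O:3][CH2:8][O:9]1`

A: Two bonds of the ring have to go: C8-O9 breaks and C7-O3 breaks. The starting structure is `O=[C:7]1[O:3][CH2:8][O:9]1`, a ring of two carbons and two oxygens with a carbonyl oxygen outside it on C7.

B: And what is left behind?

A: O3 stays on the methylene carbon C8 and C8-O3 rises to a double bond, which gives `[O:3]=[CH2:8]`. O9 stays on C7 and C7-O9 rises to a double bond, which gives `O=[C:7]=[O:9]`. The whole change is `O=[C:7]1[O:3][CH2:8][O:9]1>>[O:3]=[CH2:8].O=[C:7]=[O:9]`.

B: So every ring bond is involved. What do the reacting atoms look like at the saddle point?

A: There C7, O3, C8 and O9 form a ring of four atoms. The saddle point and the minima on both sides of it were optimised at B3LYP-D3(BJ)/def2-SVP in the gas phase.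

B: Then the open questions are plain enough. How high is the climb at the geometry's own level? How does the number move when other levels are put on those same geometries? And what is the reaction energy at each of them?

A: One convention to begin with: energies are given in electronic energy at B3LYP-D3(BJ)/def2-SVP in the gas phase, unless something else is named, and a barrier is counted from the minimum at the reactant end of the path. For the climb the calculation gives a 31.7 kcal/mol barrier in electronic energy above the minimum at the reactant end of the path at B3LYP-D3(BJ)/def2-SVP in the gas phase. Between the two ends it gives a reaction energy in electronic energy between the minima at the two ends of the path at B3LYP-D3(BJ)/def2-SVP in the gas phase that comes to -15.2 kcal/mol.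

B: Start with the nearest relative by name, the same level with the dispersion term taken off.

A: For that one the calculation gives a 31.9 kcal/mol barrier in electronic energy above the minimum at the reactant end of the path at B3LYP/def2-SVP//B3LYP-D3(BJ)/def2-SVP in the gas phase. As for the term itself, at B3LYP-D3(BJ)/def2-SVP, in electronic energy, the D3(BJ) dispersion term moves the barrier, counted from the minimum at the reactant end of the path, by 0.3 kcal/mol, which counts as about the same. The two ends are joined by a reaction energy in electronic energy between the minima at the two ends of the path at B3LYP/def2-SVP//B3LYP-D3(BJ)/def2-SVP in the gas phase that comes to -15.4 kcal/mol.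

B: Now the two levels that carry the other basis set.

A: The next single points yield a 35.9 kcal/mol barrier in electronic energy above the minimum at the reactant end of the path at M06-2X/def2-TZVP//B3LYP-D3(BJ)/def2-SVP in the gas phase. Against the geometry's own level, in electronic energy in the gas phase, the change from B3LYP-D3(BJ)/def2-SVP to M06-2X/def2-TZVP//B3LYP-D3(BJ)/def2-SVP raises the barrier, counted from the minimum at the reactant end of the path, by 4.2 kcal/mol. Along with it comes a reaction energy in electronic energy between the minima at the two ends of the path at M06-2X/def2-TZVP//B3LYP-D3(BJ)/def2-SVP in the gas phase that comes to -10.8 kcal/mol.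

B: And the remaining level?

A: Its reaction energy comes next: the calculation gives a reaction energy in electronic energy between the minima at the two ends of the path at ωB97M-V/def2-TZVP//B3LYP-D3(BJ)/def2-SVP in the gas phase that comes to -12.1 kcal/mol. For the climb it gives a 33.4 kcal/mol barrier in electronic energy above the minimum at the reactant end of the path at ωB97M-V/def2-TZVP//B3LYP-D3(BJ)/def2-SVP in the gas phase.

B: What is the shift against the geometry's own level this time?

A: By the calculation, in electronic energy in the gas phase, the change from B3LYP-D3(BJ)/def2-SVP to ωB97M-V/def2-TZVP//B3LYP-D3(BJ)/def2-SVP raises the barrier, counted from the minimum at the reactant end of the path, by 1.7 kcal/mol.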